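`C[C:1](=O)[NH:5]/[C:4](N)=[CH:8]/C`

Let us write the bond changes on the board. C1-C8 forms and N5-C1 breaks, and that is the whole of the making and breaking. Alongside, as drawn, N5-C4 rises to a double bond and C4-C8 drops to a single bond.

We start from `C[C:1](=O)[NH:5]/[C:4](N)=[CH:8]/C`. The acetyl carbon C1 hangs on N5, N5 is joined to C4, and C4 carries an amino group and the double bond to C8, which bears a methyl group. In `[H]/[N:5]=[C:4](\N)[CH:8](C)[C:1](C)=O` the acetyl group stands on C8, and N5 keeps its hydrogen as the nitrogen of an imine. The acetyl group is handed from nitrogen to carbon across C4.

Now we trace the atoms that take part: C1, N5, C4, C8. At the saddle point the reacting atoms form a ring of four atoms.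

What does such a passage cost? And how does the number change with the level at which we ask for it?

We need a convention for the energies: what follows is electronic energy at B3LYP-D3(BJ)/def2-SVP in the gas phase wherever nothing else is named, with each barrier counted from the minimum at the reactant end of the path. The structures were optimised at B3LYP-D3(BJ)/def2-SVP, and for the acetyl shift the calculation finds a 47.4 kcal/mol barrier in electronic energy above the minimum at the reactant end of the path at B3LYP-D3(BJ)/def2-SVP in the gas phase. Between the two ends of the path we have a reaction energy of 0.7 kcal/mol in electronic energy between the minima at the two ends of the path at B3LYP-D3(BJ)/def2-SVP in the gas phase.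

We turn to the other levels, each a single point on those structures. Going through the names, the next entry on the board is a 48.5 kcal/mol barrier in electronic energy above the minimum at the reactant end of the path at B3LYP/def2-SVP//B3LYP-D3(BJ)/def2-SVP in the gas phase. As for the difference, going from B3LYP-D3(BJ)/def2-SVP to B3LYP/def2-SVP//B3LYP-D3(BJ)/def2-SVP, in electronic energy in the gas phase, raises the barrier, counted from the minimum at the reactant end of the path, by 1.1 kcal/mol. For the two minima this level yields a reaction energy of 2.1 kcal/mol in electronic energy between the minima at the two ends of the path at B3LYP/def2-SVP//B3LYP-D3(BJ)/def2-SVP in the gas phase.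

Then the third name, for which we write a 48.1 kcal/mol barrier in electronic energy above the minimum at the reactant end of the path at ωB97M-V/def2-TZVP//B3LYP-D3(BJ)/def2-SVP in the gas phase. Beside it stands a reaction energy of -1.9 kcal/mol in electronic energy between the minima at the two ends of the path at ωB97M-V/def2-TZVP//B3LYP-D3(BJ)/def2-SVP in the gas phase. Against the geometry's own level, going from B3LYP-D3(BJ)/def2-SVP to ωB97M-V/def2-TZVP//B3LYP-D3(BJ)/def2-SVP, in electronic energy in the gas phase, moves the barrier, counted from the minimum at the reactant end of the path, by 0.7 kcal/mol, which counts as about the same.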